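`CCC/[CH:4]=[N+:1]1/CCC(=O)[N-:8]1.C[N:5]=[CH2:7]`

Trust the drawing and nothing beyond it. A propyl group sits on C4, and C4 is doubly bonded to N1, which bears the positive charge. N1 is bonded to N8 as well, and N8 bears the negative charge and sits next to a carbonyl group. The first molecule holds a ring of five atoms, with the carbonyl carbon among them. In the second molecule a methyl group sits on N5, and N5 is doubly bonded to C7, a methylene end. The step as drawn is `CCC/[CH:4]=[N+:1]1/CCC(=O)[N-:8]1.C[N:5]=[CH2:7]>>CCC[C@H:4]1[N:1]2CCC(=O)[N:8]2[CH2:7][N:5]1C`. The step drawn here, read from left to right, is a 1,3-dipolar cycloaddition of an azomethine imine to an imine. Two bonds form, C4-N5 and N8-C7, so a new ring closes through C4, N1, N8, C7 and N5. As drawn, C4-N1 and N5-C7 each drop to a single bond. The propyl group stays on C4, the methyl group stays on N5, and the carbonyl group stays next to N8.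

Bond orders are Wiberg bond orders in the IAO basis. Unless something else is named, barriers are counted from the complex of the two partners and given in electronic energy, in the gas phase, at B3LYP-D3(BJ)/def2-SVP.

Take C4 and N5, then N8 and C7: how far apart are they, and what does that position cost? 4% of the way along the stretch of the path in which the bonds change, the electronic energy at B3LYP-D3(BJ)/def2-SVP in the gas phase lies 4.1 kcal/mol above the complex of the two partners; C4-N5 measures 2.52 Å (bond order 0.07), N8-C7 measures 2.57 Å (0.08). Where does the transition state lie on the stretch that carries C4-N5 and N8-C7 from open to closed? The transition state is reached at 43% of the stretch of the path in which the bonds change. How high is the climb to that point, where C4-N5 and N8-C7 are both still forming? The calculation gives a barrier of 12.2 kcal/mol above the complex of the two partners, in electronic energy at B3LYP-D3(BJ)/def2-SVP in the gas phase, and beside it stands a barrier of 14.9 kcal/mol above the complex of the two partners, in electronic energy at ωB97M-V/def2-TZVP//B3LYP-D3(BJ)/def2-SVP in the gas phase.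

The path has a single stage. Do C4-N5 and N8-C7 change together, or one after the other? Along the path C4-N5 changes before N8-C7. At which points on the stretch does each of them reach its midway mark? C4-N5 is half changed at 46% of the stretch of the path in which the bonds change, and N8-C7 is half changed at 66% of that stretch. At the transition state itself, which of C4-N5 and N8-C7 has come further? At the transition state, C4-N5 is further along than N8-C7. And how far have the bond changes around C4, N5, N8 and C7 come there? Judged by how far the bond changes have come at the transition state, 37% on average (under 40% early, over 60% late), the transition state is early; the per cent of the stretch says where it lies on the way, which is another measure.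

What remains of the gaps between C4 and N5 and between N8 and C7 where the stretch closes? 100% of the way along the stretch of the path in which the bonds change, the electronic energy at B3LYP-D3(BJ)/def2-SVP in the gas phase lies 12.0 kcal/mol below the complex of the two partners; C4-N5 measures 1.48 Å (bond order 0.96), N8-C7 measures 1.55 Å (0.89). At 100% of that stretch the path is not yet at its end: the energy there lies 10.7 kcal/mol above the minimum at the product end of the path. The step has a -22.7 kcal/mol reaction energy between the minima at the two ends of the path, in electronic energy at B3LYP-D3(BJ)/def2-SVP in the gas phase.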